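Look at the two molecules before anything else. The first, `[N-:9]=[N+:6]=[O:4]`, is a chain of three atoms: N9 at one end with a formal negative charge, N6 in the middle with a formal positive charge, O4 at the other end. The second, `COC(=O)[C:8](OC(C)=O)=[CH2:3]`, is an alkene. What sits on its two carbons? C3 is a plain methylene end, while C8 bears two groups: a methyl ester, joined through its carbonyl carbon, and an acetoxy group, joined through oxygen.

Which bonds must change to reach `COC(=O)[C@:8]1(OC(C)=O)[O:4][N:6]=[N:9][CH2:3]1`? O4-C8 forms and N9-C3 forms, and C8-C3 and N6-O4 each drop to a single bond. Each end of the chain finds one carbon of the alkene. At the saddle point the reacting atoms form a ring of five, and the methyl ester's carbonyl group is s-cis to the reacting C8-C3 double bond.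

Now to the energies, and here you need the convention: barriers are counted from the separated molecules; unless something else is named they are given in electronic energy, in the gas phase, at B3LYP-D3(BJ)/def2-SVP. The saddle point and the minima on both sides were optimised at B3LYP-D3(BJ)/def2-SVP, and the other two levels are single points on those structures. How does the barrier differ once you leave the level of the geometries? What does each of the other two levels do to it?

Take the shifts to begin with, keeping the name of the level in view. With the other basis set, set against B3LYP-D3(BJ)/def2-SVP, B3LYP-D3(BJ)/def2-TZVP//B3LYP-D3(BJ)/def2-SVP raises the barrier, counted from the separated molecules, by 3.9 kcal/mol, both in electronic energy in the gas phase. For the remaining level, set against B3LYP-D3(BJ)/def2-SVP, M06-2X/6-311+G(d,p)//B3LYP-D3(BJ)/def2-SVP raises the barrier, counted from the separated molecules, by 5.2 kcal/mol, both in electronic energy in the gas phase.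

And the barriers themselves, in that order of levels? From the calculations, the barrier in electronic energy above the separated molecules in the gas phase, always with the saddle point and the minima on both sides as optimised at B3LYP-D3(BJ)/def2-SVP, comes to 23.7 kcal/mol at B3LYP-D3(BJ)/def2-SVP, 27.6 kcal/mol at B3LYP-D3(BJ)/def2-TZVP and 28.9 kcal/mol at M06-2X/6-311+G(d,p).

What of the reaction energy? You start with a reaction energy in electronic energy between the separate, relaxed molecules of the two sides at B3LYP-D3(BJ)/def2-SVP in the gas phase that comes to -9.3 kcal/mol. Next comes a reaction energy in electronic energy between the separate, relaxed molecules of the two sides at B3LYP-D3(BJ)/def2-TZVP//B3LYP-D3(BJ)/def2-SVP in the gas phase that comes to -5.3 kcal/mol. The third calculation yields a reaction energy in electronic energy between the separate, relaxed molecules of the two sides at M06-2X/6-311+G(d,p)//B3LYP-D3(BJ)/def2-SVP in the gas phase that comes to -14.8 kcal/mol.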